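`C/[N:3]=[CH:9]/[C:6](C(F)F)=[N+:8]=[N-:4]`

What changes in this step, atom by atom, and what can be said about its reaction energy?

Start from the groups on the reacting atoms: a methyl group sits on N3, a difluoromethyl group on C6 and a single hydrogen on C9, in the step `C/[N:3]=[CH:9]/[C:6](C(F)F)=[N+:8]=[N-:4]>>C[n:3]1[cH:9][c:6](C(F)F)[n:8][n:4]1`. As drawn, from left to right, this step is a ring closure of an alpha-diazoimine to a 1,2,3-triazole.

The left side, `C/[N:3]=[CH:9]/[C:6](=[N+:8]=[N-:4])C(F)F`, is one open-chain molecule: the imine nitrogen N3 is double-bonded to C9, and the diazo unit ends in N4. Its formal charges are a plus on N8 and a minus on N4. The right side, `C[n:3]1[cH:9][c:6](C(F)F)[n:8][n:4]1`, is also one molecule, a neutral triazole with a five-membered ring of three nitrogens and two carbons. One bond is new, N3-N4, and it closes that ring. No bond is gone as drawn. In a drawing of the ring with localised double bonds, N3-C9 and C6-N8 drop to single bonds and C9-C6 rises to a double bond.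

The two reaction energies told here are taken between the minima at the two ends of the path, as the product side's energy less the reactant side's; geometries, harmonic frequencies and energies are all computed at B3LYP-D3(BJ)/def2-SVP in the gas phase; the class is one in which one molecule becomes another; 298.15 K, every species an ideal gas at 1 atm. The correction of this step is +3.1 kcal/mol: its reaction energy is -24.0 kcal/mol in electronic energy and -20.9 kcal/mol in free energy. The entropy term alone comes to +1.7 kcal/mol: as many molecules leave as entered, and what changes is mostly vibration; the remaining +1.4 kcal/mol of the correction comes from zero-point energy and thermal enthalpy. Over all 550 computed steps in which one molecule becomes another, whatever their class, none larger than 23 non-hydrogen atoms, around a median of +0.7 kcal/mol, four in five of the corrections lie from -1.8 kcal/mol to +3.6 kcal/mol; without a class to go by, the estimate is the electronic reaction energy plus 0.7 kcal/mol, give or take 2.9 kcal/mol. Counting this class alone, 38 steps give a median correction of +3.4 kcal/mol, four in five between +2.9 kcal/mol and +3.9 kcal/mol; this step lies inside that range. With the class known, add 3.4 kcal/mol to a further step's electronic reaction energy to get the one in free energy, with a margin of 0.5 kcal/mol, that range's farthest reach from its median; the margins told here describe the correction's spread, not the reaction energy's accuracy. For this step the count of molecules alone leads to -23.3 kcal/mol, the calculation to -20.9 kcal/mol: a gap of 2.4 kcal/mol, inside the count's margin of 2.9 kcal/mol. With the class's median instead, -24.0 kcal/mol plus 3.4 kcal/mol makes -20.6 kcal/mol, 0.3 kcal/mol away from the computed -20.9 kcal/mol, inside the class's margin of 0.5 kcal/mol; of the two the class's rule lands nearer.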